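Start with what hangs on the reacting atoms in `C/[CH:7]=[CH:3]/[CH:9]=[CH:4]/C=O.c1coc([CH:1]=[O:2])n1>>C[C@H:7]1[CH:3]=[CH:9][C@@H:4](C=O)[O:2][C@H:1]1c1ncco1`. C7 carries a methyl group and C4 carries a formyl group. C1 is the aldehyde carbon on the oxazole ring, and O2 is its oxygen.

The step drawn here, read from left to right, is a hetero-Diels-Alder reaction of a diene with a heterodienophile.

Two bonds form, C7-C1 and C4-O2. C1-O2 drops to a single bond. C7-C3 drops to a single bond, C9-C4 drops to a single bond, and C3-C9 rises to a double bond. The new ring in the product holds six atoms: C7, C3, C9, C4, O2 and C1.

From these structures the forecaster reasoned that both partners were electron-poor. It concluded that no strong donor-acceptor match would help the step. The forecaster thought that a strong carbonyl pi bond would be given up for a weaker carbon-oxygen single bond, and it expected that trade to push the barrier up. For the energy of the whole step, the forecaster pictured a carbonyl pi bond and a carbon-carbon pi bond traded for one carbon-carbon and one carbon-oxygen single bond. Loss of conjugation in the diene should reduce the energy set free.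

So how high is the climb? What follows is electronic energy at ωB97M-V/def2-TZVP on geometries from B3LYP-D3(BJ)/def2-SVP in the gas phase, with each barrier counted from the separated molecules, wherever nothing else is named. The calculation finds a 26.1 kcal/mol barrier at ωB97M-V/def2-TZVP//B3LYP-D3(BJ)/def2-SVP in the gas phase, in electronic energy, above the separated molecules. The blind forecast of 31.0 kcal/mol for the barrier in electronic energy above the separated molecules at ωB97M-V/def2-TZVP//B3LYP-D3(BJ)/def2-SVP in the gas phase turned out 4.9 kcal/mol too high.

Now the other kinds of energy, one at a time. The first correction brings a 27.7 kcal/mol barrier at ωB97M-V/def2-TZVP//B3LYP-D3(BJ)/def2-SVP in the gas phase, in electronic energy with zero-point energy, above the separated molecules. The next one brings a 26.9 kcal/mol barrier at ωB97M-V/def2-TZVP//B3LYP-D3(BJ)/def2-SVP in the gas phase, in enthalpy, above the separated molecules.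

The free energy of activation is the difference in free energy between the saddle point and its starting point, the quantity that fixes the rate at a given temperature. For this step the climb stands at a 41.2 kcal/mol barrier at ωB97M-V/def2-TZVP//B3LYP-D3(BJ)/def2-SVP in the gas phase, in free energy (harmonic, 1 atm), above the separated molecules. A different handling of the soft vibrations gives a 41.8 kcal/mol barrier at ωB97M-V/def2-TZVP//B3LYP-D3(BJ)/def2-SVP in the gas phase, in free energy (low modes after Grimme, 1 atm), above the separated molecules. The other standard state brings a 39.3 kcal/mol barrier at ωB97M-V/def2-TZVP//B3LYP-D3(BJ)/def2-SVP in the gas phase, in free energy (harmonic, 1 M), above the separated molecules and a 39.9 kcal/mol barrier at ωB97M-V/def2-TZVP//B3LYP-D3(BJ)/def2-SVP in the gas phase, in free energy (low modes after Grimme, 1 M), above the separated molecules.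

The count can also start somewhere else, at the pair already sitting together before the bonds change. From there the step shows a 27.6 kcal/mol barrier at ωB97M-V/def2-TZVP//B3LYP-D3(BJ)/def2-SVP in the gas phase, in electronic energy, above the complex of the two partners. The same start yields a 31.0 kcal/mol barrier at ωB97M-V/def2-TZVP//B3LYP-D3(BJ)/def2-SVP in the gas phase, in free energy (harmonic, 1 atm), above the complex of the two partners, and with the soft vibrations handled the other way it yields a 30.0 kcal/mol barrier at ωB97M-V/def2-TZVP//B3LYP-D3(BJ)/def2-SVP in the gas phase, in free energy (low modes after Grimme, 1 atm), above the complex of the two partners.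

How far apart do the two zeros lie with the smaller basis? Counted from the complex of the two partners the barrier in electronic energy at B3LYP-D3(BJ)/def2-SVP in the gas phase is 4.5 kcal/mol higher than counted from the separated molecules. The depth of the complex is no sharp number here: in a double-zeta basis close partners borrow each other's basis functions, and that lowers both the complex and the transition state by a few kcal/mol against the separated molecules.

Where does the step lead? It has a reaction energy of -12.4 kcal/mol at B3LYP-D3(BJ)/def2-SVP in the gas phase, in electronic energy, between the minima at the two ends of the path. It also has a reaction energy of -19.3 kcal/mol at ωB97M-V/def2-TZVP//B3LYP-D3(BJ)/def2-SVP in the gas phase, in electronic energy, between the minima at the two ends of the path. The calculation adds a reaction energy of -21.2 kcal/mol at ωB97M-V/def2-TZVP//B3LYP-D3(BJ)/def2-SVP in the gas phase, in electronic energy, between the separate, relaxed molecules of the two sides. The blind forecast of -12.0 kcal/mol for the reaction energy in electronic energy between the separate, relaxed molecules of the two sides at ωB97M-V/def2-TZVP//B3LYP-D3(BJ)/def2-SVP in the gas phase turned out 9.2 kcal/mol too high.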